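`C[N+:7](=[CH2:9])[CH2-:8].C/[CH:3]=[CH:5]\OC(F)(F)F`

A student asks: what happens to the barrier of this ring closure when the group on C5 is trifluoromethoxy in place of cyanomethyl?

Let us take it slowly, starting from the drawing. The trifluoromethoxy member is `C[N+:7](=[CH2:9])[CH2-:8].C/[CH:3]=[CH:5]\OC(F)(F)F>>C[N:7]1[CH2:9][C@H:3](C)[C@H:5](OC(F)(F)F)[CH2:8]1`, and the cyanomethyl member has the alkene `C/[CH:3]=[CH:5]\CC#N` in place of `C/[CH:3]=[CH:5]\OC(F)(F)F`. Both use the dipole `[CH2:9]=[N+:7]([CH2-:8])C`, which carries a methyl on N7. Its end carbons C8 and C9 add to the alkene carbons C5 and C3, and C3 carries a methyl in both members. The changed group sits directly on C5, an atom that gains a bond. In the cyanomethyl member a saturated carbon stands between C5 and the cyano group. In the trifluoromethoxy member an oxygen is bonded to C5 and carries the trifluoromethyl group.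

From these structures the forecaster reasoned that the dipole would be electron-rich and would react most easily with an alkene able to accept electron density. It reasoned that the cyano group would pull electron density through the saturated carbon and make C5 a somewhat better partner for the dipole. The forecaster expected the oxygen lone pairs to push electron density into the double bond despite the weakening by the trifluoromethyl group. The forecaster thought that extra density at C5 would repel C8, a mistaken premise, since the oxygen lone pairs push density onto the far alkene carbon, C3, rather than C5. The forecaster judged that the conjugation of oxygen with the alkene would be lost in the product. The forecaster expected the trifluoromethoxy member to have the higher barrier and gave a figure for the gap.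

Energies are given in electronic energy at ωB97M-V/def2-TZVP//B3LYP-D3(BJ)/def2-SVP in the gas phase and a barrier is counted from the separated molecules, unless something else is named. The members are compared by their endo transition states, and the exo ones are left out. The blind forecast that the cyanomethyl member would have the lower barrier holds: the barrier in electronic energy above the separated molecules at ωB97M-V/def2-TZVP//B3LYP-D3(BJ)/def2-SVP in the gas phase for the cyanomethyl member, -1.0 kcal/mol, is lower than that for the trifluoromethoxy member, 0.8 kcal/mol. Set side by side in the calculation, the barrier in electronic energy above the separated molecules at ωB97M-V/def2-TZVP//B3LYP-D3(BJ)/def2-SVP in the gas phase of the trifluoromethoxy member lies 1.8 kcal/mol above that of the cyanomethyl member. For the size of that gap, the blind forecast of 2.0 kcal/mol for the gap by which the cyanomethyl member would lie below the other, both barriers taken in electronic energy above the separated molecules at ωB97M-V/def2-TZVP//B3LYP-D3(BJ)/def2-SVP in the gas phase, came out 0.2 kcal/mol too large, which counts as a hit.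

Now look inside each transition state, beginning at the atom that carries the change. Charges are IAO charges and bond orders are Wiberg bond orders in the IAO basis, at B3LYP-D3(BJ)/def2-SVP. The bond that forms at C5 is C8-C5, and the one that forms at C3 is C9-C3. How far has each come? C9-C3 and C8-C5 are about equally far along at the transition state of the trifluoromethoxy member, and C9-C3 and C8-C5 are about equally far along at the transition state of the cyanomethyl member. The two members are about the same in the share of its change in bond order that C9-C3 has made, the share of its change in bond order that C8-C5 has made and the charge on C9, all at the transition state.

Next come the charges on the alkene carbons. On the carbon that bears the changed group, the charge on C5 at the transition state of the cyanomethyl member, -0.19 e, is more negative than that at the transition state of the trifluoromethoxy member, -0.02 e. At the neighbouring carbon with the methyl, the charge on C3 at the transition state of the cyanomethyl member, -0.14 e, is more positive than that at the transition state of the trifluoromethoxy member, -0.17 e. The dipole end that meets C5 appears as C8 with a charge of -0.31 e at the transition state of the cyanomethyl member and as C8 with a charge of -0.29 e at the transition state of the trifluoromethoxy member.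

As for the place of the saddle point on the path, the transition state is early in both members. At the end of the step, the reaction energy in electronic energy between the separate, relaxed molecules of the two sides at ωB97M-V/def2-TZVP//B3LYP-D3(BJ)/def2-SVP in the gas phase for the cyanomethyl member, -74.7 kcal/mol, and that for the trifluoromethoxy member, -74.6 kcal/mol, are about the same. Last comes the same pair of members at the geometry's own level: the barrier in electronic energy above the separated molecules at B3LYP-D3(BJ)/def2-SVP in the gas phase for the cyanomethyl member, -5.2 kcal/mol, is lower than that for the trifluoromethoxy member, -2.6 kcal/mol.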